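Look at the reaction as drawn: `C=C/[CH:7]=[N+:3](/C)[O-:2].C/[N:5]=[CH:9]/CC(F)(F)F>>C=C[C@@H:7]1[N:3](C)[O:2][C@@H:9](CC(F)(F)F)[N:5]1C`. What sits on the reacting atoms? In the left-hand partner, C7 carries a vinyl group and a hydrogen, N3 carries a methyl group and the formal positive charge, and O2 carries the formal negative charge. In the right-hand partner, N5 carries a methyl group, and C9 carries a hydrogen and a methylene group that leads on to a trifluoromethyl group.

As drawn, from left to right, this step is a 1,3-dipolar cycloaddition of a nitrone to an imine.

Now follow the atoms. C7-N5 forms and O2-C9 forms, and you can trace a ring of five atoms in the product: C7, N3, O2, C9, N5. C7-N3 drops to a single bond, and N5-C9 drops to a single bond. The transition state is the exo one: the methyl group on N5 points away from N3.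

How high is the barrier of this step? Which number do you quote, and what becomes of it when you change the kind of energy, the level or the medium?

Here the level is ωB97M-V/def2-TZVP//B3LYP-D3(BJ)/def2-SVP in the gas phase, energies are told in electronic energy and a barrier is measured from the separated molecules, save where something else is named. Counted that way, the calculation gives a barrier of 18.6 kcal/mol at ωB97M-V/def2-TZVP//B3LYP-D3(BJ)/def2-SVP in the gas phase, in electronic energy, above the separated molecules.

Now go through the kinds of energy. Zero-point energy is the vibrational energy that a molecule keeps even at absolute zero. Include it, and you have a barrier of 20.0 kcal/mol at ωB97M-V/def2-TZVP//B3LYP-D3(BJ)/def2-SVP in the gas phase, in electronic energy with zero-point energy, above the separated molecules. What comes with enthalpy? You arrive at a barrier of 19.3 kcal/mol at ωB97M-V/def2-TZVP//B3LYP-D3(BJ)/def2-SVP in the gas phase, in enthalpy, above the separated molecules. Free energy comes next, and the harmonic treatment gives a barrier of 33.7 kcal/mol at ωB97M-V/def2-TZVP//B3LYP-D3(BJ)/def2-SVP in the gas phase, in free energy (harmonic, 1 atm), above the separated molecules. Change the treatment of the low modes, and you find a barrier of 34.4 kcal/mol at ωB97M-V/def2-TZVP//B3LYP-D3(BJ)/def2-SVP in the gas phase, in free energy (low modes after Grimme, 1 atm), above the separated molecules. And the standard state? Back with the harmonic treatment, the change brings a barrier of 31.8 kcal/mol at ωB97M-V/def2-TZVP//B3LYP-D3(BJ)/def2-SVP in the gas phase, in free energy (harmonic, 1 M), above the separated molecules. With the low modes treated as before, you read a barrier of 32.5 kcal/mol at ωB97M-V/def2-TZVP//B3LYP-D3(BJ)/def2-SVP in the gas phase, in free energy (low modes after Grimme, 1 M), above the separated molecules.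

Now keep the geometries and swap the method. One set of structures, the saddle point and the minima on both sides as optimised at B3LYP-D3(BJ)/def2-SVP, gives a barrier in electronic energy above the separated molecules in the gas phase of 15.6 kcal/mol at B3LYP-D3(BJ)/def2-SVP, 17.5 kcal/mol at M06-2X/6-311+G(d,p), 14.4 kcal/mol at PBE0-D3(BJ)/def2-SVP and 18.6 kcal/mol at ωB97M-V/def2-TZVP. Against the geometry's own level, in electronic energy in the gas phase, the change from B3LYP-D3(BJ)/def2-SVP to M06-2X/6-311+G(d,p)//B3LYP-D3(BJ)/def2-SVP raises the barrier, counted from the separated molecules, by 1.9 kcal/mol. Beside that, in electronic energy in the gas phase, the change from B3LYP-D3(BJ)/def2-SVP to PBE0-D3(BJ)/def2-SVP//B3LYP-D3(BJ)/def2-SVP lowers the barrier, counted from the separated molecules, by 1.2 kcal/mol.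

Last, the medium. What does a continuum around the molecules do? At B3LYP-D3(BJ)/def2-SVP, in electronic energy, a conductor-like polarizable continuum model of toluene in place of the gas phase raises the barrier, counted from the separated molecules, by 2.0 kcal/mol, and at B3LYP-D3(BJ)/def2-SVP, in electronic energy, the SMD (solvation model based on density) continuum model of toluene in place of the gas phase raises the barrier, counted from the separated molecules, by 1.9 kcal/mol. At B3LYP-D3(BJ)/def2-SVP, in electronic energy, a conductor-like polarizable continuum model of acetonitrile in place of the gas phase raises the barrier, counted from the separated molecules, by 3.7 kcal/mol, and at B3LYP-D3(BJ)/def2-SVP, in electronic energy, the SMD (solvation model based on density) continuum model of acetonitrile in place of the gas phase raises the barrier, counted from the separated molecules, by 2.9 kcal/mol.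

Where does the step lead? The reaction has a reaction energy of -12.4 kcal/mol at ωB97M-V/def2-TZVP//B3LYP-D3(BJ)/def2-SVP in the gas phase, in electronic energy, between the minima at the two ends of the path. The step shows a reaction energy of -4.9 kcal/mol at B3LYP-D3(BJ)/def2-SVP in the gas phase, in electronic energy, between the minima at the two ends of the path.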